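`O=C[C@@H]1[NH:9]C[C@@H:7]1O`

N9-H7 to be made and C7-H7 to be broken: these are the two bond changes in `O=C[C@@H]1[NH:9]C[C@@H:7]1O>>O=C[C@@H]1[NH2+:9]C[C-:7]1O`. The steps of one class all share one pattern of changing bonds between the same elements; in this step a hydrogen-nitrogen bond forms and a carbon-hydrogen bond breaks; the members are steps that start from one molecule, taken from two public data sets and computed anew. The class takes in which changing bonds share an atom and leaves out all else in a structure; in size the members go up to 9 non-hydrogen atoms.

The reactant is a saturated four-membered ring of three carbons and one nitrogen, uncharged as drawn. N9 is the ring nitrogen, a secondary amine: it carries one hydrogen and is bonded to two ring carbons. One of these is a methylene carbon; the other carries one hydrogen and an aldehyde group. C7 is the ring carbon that bears a hydroxyl group and the hydrogen H7, and its two ring bonds run to that same methylene carbon and to the aldehyde-bearing carbon. N9 and C7 share no bond, and each path round the ring from one to the other passes through a single carbon. H7 is the one atom that changes its partner, leaving C7 for N9. In the product N9 bears two hydrogens and a formal positive charge, while C7, now without a hydrogen, bears the hydroxyl group and a formal negative charge.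

Geometries from B3LYP-D3(BJ)/def2-SVP; on them electronic energies in the gas phase, barriers from the minimum at the reactant end of the path. -0.1 kcal/mol: by so much this step's barrier moves from B3LYP/def2-SVP, 78.3 kcal/mol, to B3LYP-D3(BJ)/def2-SVP, 78.2 kcal/mol. Over 223 steps of the class, computed alike, that change has a median of -0.2 kcal/mol; its middle eight tenths run from -0.6 kcal/mol to +0.2 kcal/mol: this step lies inside that span. The class's median move is small, -0.2 kcal/mol, so it is the allowance that counts; what carries over to a next step computed alike is the barrier at B3LYP/def2-SVP plus the class's median, with an allowance of 0.4 kcal/mol, as an estimate of the barrier at B3LYP-D3(BJ)/def2-SVP: of the steps counted, eight of ten or more bear that out. This step's own barriers, 78.3 kcal/mol at B3LYP/def2-SVP and 78.2 kcal/mol at B3LYP-D3(BJ)/def2-SVP, differ by 0.1 kcal/mol; with the median added the sum reads 78.1 kcal/mol and misses by 0.1 kcal/mol: within the allowance. This step is itself among the 223 steps counted.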